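How high is the barrier when this three-membered ring opens into a six-membered ring, and what does the transition state look like?

Start with what the forecaster had in front of it and what it lacked. It saw the structures and the list of bonds that change, and it saw no number of the calculation. The reaction as drawn is `CC1[CH:6](/[CH:4]=[CH:1]\C)[C:7]1(C)[CH3:8]>>CC1[CH:6]=[CH:4][CH:1](C)[CH2:8][CH:7]1C`.

Now read the drawing patiently. C6 and C7 sit in a three-membered ring with a third carbon that bears a methyl group. C6 carries a chain in which C4 is double-bonded to C1, and C1 ends in a methyl group. C7 carries two methyl groups, and one of them is C8, which holds H8. Across the arrow, C7-C6 breaks and C8-H8 breaks. C7-H8 forms and C1-C8 forms. That makes two bonds that form and two that break. C1-C4 drops to a single bond and C4-C6 rises to a double bond. The three-membered ring is gone, and a six-membered ring with its double bond between C4 and C6 stands in its place.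

The forecaster pictured one pericyclic motion of the ene type through a ring of six atoms. It reasoned that C7-C6 would act as the sigma bond that migrates. The forecaster expected the exchange of a weak ring bond for a normal carbon-carbon bond to make the step strongly exothermic. That should pull the transition state toward the reactant side. Against this, the forecaster argued that taking a hydrogen from an unactivated methyl group would be costly. The forecaster judged that the barrier should resemble those of other thermal hydrogen shifts in neutral hydrocarbons. The ring bond was expected to be stretched but still present at the transition state. C8-H8 was expected to be elongated as H8 moved across to C7. The forecaster concluded that this balance of partial changes would make the transition state central.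

Now we can turn to the calculation. What follows is electronic energy at ωB97M-V/def2-TZVP on geometries from B3LYP-D3(BJ)/def2-SVP in the gas phase wherever nothing else is named, with each barrier counted from the minimum at the reactant end of the path. For the overall step, the calculation gives a reaction energy of -25.1 kcal/mol in electronic energy between the minima at the two ends of the path at ωB97M-V/def2-TZVP//B3LYP-D3(BJ)/def2-SVP in the gas phase. On its way there the molecule has to pass over a barrier in electronic energy above the minimum at the reactant end of the path at ωB97M-V/def2-TZVP//B3LYP-D3(BJ)/def2-SVP in the gas phase that comes to 85.9 kcal/mol. The blind forecast of 36.0 kcal/mol for the barrier in electronic energy above the minimum at the reactant end of the path at ωB97M-V/def2-TZVP//B3LYP-D3(BJ)/def2-SVP in the gas phase was 49.9 kcal/mol too low.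

Next comes the geometry, beginning with the ring bond. The path runs from C7-C6 at 1.52 Å at the reactant end of the path to C7-C6 at 2.17 Å at the transition state. The forecast of 2.15 Å for C7-C6 was 0.02 Å too short, which counts as a hit.

The bond that holds the hydrogen on the methyl carbon is the next one to inspect. Here the path runs from C8-H8 at 1.10 Å at the reactant end of the path to C8-H8 at 1.32 Å at the transition state. The forecast of 1.38 Å for C8-H8 was 0.06 Å too long, which counts as a hit.

The two new bonds come next. The optimised saddle point has C7-H8 at 1.35 Å and C1-C8 at 2.51 Å. The finished molecule has C7-H8 at 1.10 Å at the product end of the path and C1-C8 at 1.54 Å.

Lengths are one way of looking at the saddle point, and electrons are another. The bond orders are of Wiberg's kind, in the IAO basis and the charges are IAO charges, at B3LYP-D3(BJ)/def2-SVP. The migrating hydrogen starts as H8 with a charge of 0.13 e at the reactant end of the path and arrives as H8 with a charge of 0.21 e at the transition state. The carbon it leaves has C8 with a charge of -0.38 e at the reactant end of the path and then C8 with a charge of -0.32 e at the transition state. At the far end of the chain we meet C1 with a charge of -0.13 e at the reactant end of the path and then C1 with a charge of -0.21 e at the transition state. In the ring there is C6 with a charge of -0.15 e at the reactant end of the path and then C6 with a charge of -0.24 e at the transition state. Its ring partner has C7 with a charge of 0.04 e at the reactant end of the path and then C7 with a charge of 0.00 e at the transition state.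

What about the bonds themselves? Around the hydrogen, the saddle point carries a C8-H8 bond order of 0.48 and a C7-H8 bond order of 0.42. Between the heavy atoms, it carries a C7-C6 bond order of 0.26 and a C1-C8 bond order of 0.27. Along the chain, we find a C1-C4 bond order of 1.48 and a C4-C6 bond order of 1.46.

So how far has each bond come? C7-C6 has made 72% of its change in bond order, and C8-H8 has made 50% of its change in bond order. C7-H8 has made 44% of its change in bond order, and C1-C8 has made 27% of its change in bond order. Along the path C1-C8 lags behind C7-C6. On average the four forming and breaking bonds stand at 48% of their change in bond order at the transition state. The blind forecast that the transition state would be central holds: the transition state is central.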